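In the step drawn next, which of the two new ring bonds forms first? The reaction is `CCOC(=O)/[CH:4]=[S+:8]/[O-:6].CS[CH:5]=[CH2:7]>>CCOC(=O)[C@@H:4]1[S:8][O:6][C@@H:5](SC)[CH2:7]1`. As drawn, from left to right, this step is a 1,3-dipolar cycloaddition of a sulfine (a thiocarbonyl oxide) to an alkene. This sulfine has two forms, and this step starts from the one with the larger group on carbon across from the oxygen; its barrier and reaction energy count from that form alone. Here partner A is `CCOC(=O)/[CH:4]=[S+:8]/[O-:6]`, which bears C4, O6 and S8, and partner B is `[CH2:7]=[CH:5]SC`, which bears C5 and C7.

The drawing settles the connections. Two bonds form: C4-C7 joins the carbon bearing the ester group to the methylene end of the alkene, and O6-C5 joins the oxygen to the carbon bearing the methylthio group. C4-S8 drops to a single bond, and C7-C5 drops to a single bond. The product holds a ring of five atoms: C4, C7, C5, O6 and S8. What the drawing leaves open is the timing: do the two new bonds form in step, or does one precede the other?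

The reacting atoms at the saddle point form a ring of five atoms, in the exo arrangement, with the ester carbonyl group s-trans to the reacting C4-S8 double bond. The optimised structure shows 2.03 Å for C4-C7 and 2.49 Å for O6-C5 at the transition state. The closed ring has C4-C7 measuring 1.54 Å at the product end of the path and O6-C5 measuring 1.41 Å. How far has each bond come? Bond orders are Wiberg bond orders in the IAO basis and charges are IAO charges, at B3LYP-D3(BJ)/def2-SVP. In this measure, the bond order of C4-C7 at the transition state, 0.48, is larger than that of O6-C5, 0.21. In terms of progress, C4-C7 has made 48% of its change in bond order at the transition state, and O6-C5 has made 22% of its change in bond order. Along the path O6-C5 lags behind C4-C7. The bonds already present in the two partners show C4-S8 with a bond order of 1.23 at the transition state, C7-C5 with a bond order of 1.44 and S8-O6 with a bond order of 1.15.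

Where on the path does this structure lie? The saddle point is early, and along the path the bonds change in one stage. On average the two forming bonds stand at 35% of their change in bond order at the transition state. Which motion carries the system across? The saddle point has a single imaginary frequency of 417i cm-1, and C4-C7 makes up 90% of the stretching of the two forming bonds in the imaginary mode.

How high is the pass? Unless something else is named, an energy here is an electronic energy at ωB97X-D/def2-SVP on geometries from B3LYP-D3(BJ)/def2-SVP in the gas phase and a barrier is counted from the separated molecules. The calculation gives a barrier of 7.5 kcal/mol in electronic energy above the separated molecules at ωB97X-D/def2-SVP//B3LYP-D3(BJ)/def2-SVP in the gas phase. What does it cost to bend each partner into its shape at the saddle point? The electronic distortion energy of partner A at B3LYP-D3(BJ)/def2-SVP in the gas phase, 13.7 kcal/mol, is larger than that of partner B, 7.0 kcal/mol. Against that cost stands an electronic interaction energy of -18.9 kcal/mol between the two distorted partners at the transition state at B3LYP-D3(BJ)/def2-SVP in the gas phase. Where does the step end? The closed ring comes with a reaction energy that comes to -53.0 kcal/mol in electronic energy between the separate, relaxed molecules of the two sides at ωB97X-D/def2-SVP//B3LYP-D3(BJ)/def2-SVP in the gas phase. A basis as small as def2-SVP describes oxidised sulfur poorly. With the geometries unchanged, a better level, ωB97M-V/def2-TZVP, gives this step a barrier of 13.4 kcal/mol and a reaction energy of -39.9 kcal/mol.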